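Student: When someone quotes "the barrier" for this cycloaddition, which number do they mean?

Tutor: Let us begin with the molecules. The first partner, `C[C:5]#[N+:6][O-:8]`, carries a methyl group on C5, and C5 is joined to N6, which bears a formal positive charge and holds the negatively charged O8. The second partner, `[CH2:1]=[C:9](CO)C(=O)OC`, has an alkene between C9 and C1. C9 bears both a methyl ester group and a hydroxymethyl group, while C1 is a plain methylene end. In the product `COC(=O)[C@@:9]1(CO)[CH2:1][O:8][N:6]=[C:5]1C` two new bonds are present: C5-C9 forms and O8-C1 forms. C9 becomes a ring carbon with four different neighbours, C9-C1 drops to a single bond, and C5-N6 drops from a triple to a double bond. At the saddle point the reacting atoms C5, N6, O8, C1 and C9 make up a ring of five atoms, with the ester carbonyl group s-trans to the reacting C9-C1 double bond.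

How high is the climb to that saddle point, and does the answer depend on how the energy is evaluated? Before any number, the convention: what follows is electronic energy at ωB97M-V/def2-TZVP on geometries from B3LYP-D3(BJ)/def2-SVP in the gas phase wherever nothing else is named, with each barrier counted from the separated molecules. With that fixed, the calculation gives a 9.5 kcal/mol barrier in electronic energy above the separated molecules at ωB97M-V/def2-TZVP//B3LYP-D3(BJ)/def2-SVP in the gas phase.

What do other levels make of the very same geometries? Side by side, keeping the structures of the saddle point and of the minima on both sides as B3LYP-D3(BJ)/def2-SVP gave them, the barrier in electronic energy above the separated molecules in the gas phase is 3.8 kcal/mol at B3LYP-D3(BJ)/def2-SVP, 11.5 kcal/mol at B3LYP/6-31G(d), 3.0 kcal/mol at B3LYP-D3(BJ)/6-31G(d), 7.7 kcal/mol at ωB97X-D/def2-SVP and 9.5 kcal/mol at ωB97M-V/def2-TZVP. Each can then be held against the level that produced the geometries. To start, set against B3LYP-D3(BJ)/def2-SVP, B3LYP/6-31G(d)//B3LYP-D3(BJ)/def2-SVP raises the barrier, counted from the separated molecules, by 7.8 kcal/mol, both in electronic energy in the gas phase. Next, set against B3LYP-D3(BJ)/def2-SVP, B3LYP-D3(BJ)/6-31G(d)//B3LYP-D3(BJ)/def2-SVP moves the barrier, counted from the separated molecules, by 0.8 kcal/mol, which counts as about the same, both in electronic energy in the gas phase. Then, set against B3LYP-D3(BJ)/def2-SVP, ωB97X-D/def2-SVP//B3LYP-D3(BJ)/def2-SVP raises the barrier, counted from the separated molecules, by 4.0 kcal/mol, both in electronic energy in the gas phase.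

What remains is the medium, and two solvents are each described by two continuum models. For acetonitrile, going from the gas phase to a conductor-like polarizable continuum model of acetonitrile at B3LYP-D3(BJ)/def2-SVP, in electronic energy, raises the barrier, counted from the separated molecules, by 3.9 kcal/mol. With the other model, going from the gas phase to the SMD (solvation model based on density) continuum model of acetonitrile at B3LYP-D3(BJ)/def2-SVP, in electronic energy, raises the barrier, counted from the separated molecules, by 3.6 kcal/mol. For toluene, going from the gas phase to a conductor-like polarizable continuum model of toluene at B3LYP-D3(BJ)/def2-SVP, in electronic energy, raises the barrier, counted from the separated molecules, by 2.1 kcal/mol. Finally, going from the gas phase to the SMD (solvation model based on density) continuum model of toluene at B3LYP-D3(BJ)/def2-SVP, in electronic energy, raises the barrier, counted from the separated molecules, by 2.6 kcal/mol.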